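Two bonds have to be made in `CC(=O)[N-:1][N+:2](C)=[CH2:7].c1coc([C:3]#[CH:8])n1>>CC(=O)[N:1]1[N:2](C)[CH2:7][C:3](c2ncco2)=[CH:8]1`: C7-C3 and N1-C8. The step drawn here, read from left to right, is a 1,3-dipolar cycloaddition of an azomethine imine to an alkyne. The azomethine imine is an open chain of C7, N2 and N1. N1 carries an acetyl group and the formal negative charge; N2 carries a methyl group and the formal positive charge and is double-bonded to C7, a methylene carbon. The alkyne has two different ends: C8 bears a hydrogen, and C3 bears an oxazole ring, attached through the ring carbon that lies between the ring oxygen and the ring nitrogen. No bond is drawn as breaking outright: C7-N2 drops to a single bond, and C3-C8 drops to a double bond. The product contains a new five-membered ring of N1, N2, C7, C3 and C8, with both nitrogens neutral. In it, C7 is a methylene group bonded to N2 and C3, and C8 is bonded to N1. Geometries from B3LYP-D3(BJ)/def2-SVP; on them electronic energies in the gas phase, barriers from the separated molecules. At B3LYP-D3(BJ)/def2-SVP this step's barrier is 2.5 kcal/mol, at B3LYP-D3(BJ)/def2-TZVP 6.2 kcal/mol: a move by +3.7 kcal/mol. Among the 392 steps of its class computed alike the median move is +4.2 kcal/mol; between +3.2 kcal/mol and +5.2 kcal/mol lie eight of ten: this step lies inside that span. Take the barrier at B3LYP-D3(BJ)/def2-SVP of a next step computed alike and add the median of its class; the barrier at B3LYP-D3(BJ)/def2-TZVP should lie within 1.0 kcal/mol of that: among the steps counted the allowance covered eight of ten or more. If nothing is added, this step's barrier at B3LYP-D3(BJ)/def2-SVP is 3.7 kcal/mol off the one at B3LYP-D3(BJ)/def2-TZVP; the sum with the median is 6.7 kcal/mol, 0.5 kcal/mol the distance left: within the allowance. This step is itself among the 392 steps counted.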